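Start with the two partners as drawn: `Cl[C:4]([CH:3]=[CH2:7])=[CH2:2].c1coc(C[CH:1]=[O:5])c1>>Cl[C:4]1=[CH:3][CH2:7][C@@H:1](Cc2ccco2)[O:5][CH2:2]1`. On the diene the chlorine sits on C4, right next to the methylene end C2. The other methylene end, C7, has C3 as its neighbour, and C3 carries a hydrogen. On the aldehyde, C1 carries one hydrogen, the double bond to O5 and a methylene group that leads on to the furan ring, so that ring stands one carbon away from the reacting carbon.

C7-C1 forms and C2-O5 forms, two new bonds that close the ring. C1-O5 drops to a single bond, C7-C3 drops to a single bond, C4-C2 drops to a single bond, and C3-C4 rises to a double bond. The product as drawn is a six-membered ring holding O5, with the chlorine still on C4. The step drawn here, read from left to right, is a hetero-Diels-Alder reaction of a diene with a heterodienophile.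

At the saddle point the reacting atoms form a ring of six atoms, and the shape is exo. The saddle point and the minima on both sides were optimised at B3LYP-D3(BJ)/def2-SVP; every other level here is a single point on those geometries. How high is the barrier at the level of the geometry, and how much energy comes out of the step? What becomes of those two numbers without the dispersion term, with another basis set, and at the remaining levels?

For the numbers, here the level is B3LYP-D3(BJ)/def2-SVP in the gas phase, energies are told in electronic energy and a barrier is measured from the separated molecules, save where something else is named. The calculation puts the step at a barrier of 22.1 kcal/mol at B3LYP-D3(BJ)/def2-SVP in the gas phase, in electronic energy, above the separated molecules. The full step from starting molecules to ring product carries a reaction energy of -28.7 kcal/mol at B3LYP-D3(BJ)/def2-SVP in the gas phase, in electronic energy, between the separate, relaxed molecules of the two sides.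

Now take away the dispersion term and keep the basis set. That leaves a barrier of 29.9 kcal/mol at B3LYP/def2-SVP//B3LYP-D3(BJ)/def2-SVP in the gas phase, in electronic energy, above the separated molecules. The same structures there carry a reaction energy of -22.8 kcal/mol at B3LYP/def2-SVP//B3LYP-D3(BJ)/def2-SVP in the gas phase, in electronic energy, between the separate, relaxed molecules of the two sides. At B3LYP-D3(BJ)/def2-SVP, in electronic energy, the D3(BJ) dispersion term lowers the barrier, counted from the separated molecules, by 7.8 kcal/mol.

Next comes the basis set, with the dispersion term kept. One alternative gives a barrier of 20.1 kcal/mol at B3LYP-D3(BJ)/6-31G(d)//B3LYP-D3(BJ)/def2-SVP in the gas phase, in electronic energy, above the separated molecules. Beside it stands a reaction energy of -29.7 kcal/mol at B3LYP-D3(BJ)/6-31G(d)//B3LYP-D3(BJ)/def2-SVP in the gas phase, in electronic energy, between the separate, relaxed molecules of the two sides. With B3LYP-D3(BJ)/def2-SVP as the reference, B3LYP-D3(BJ)/6-31G(d)//B3LYP-D3(BJ)/def2-SVP gives a barrier, counted from the separated molecules, that is 2.0 kcal/mol lower, in electronic energy in the gas phase.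

The second alternative gives a barrier of 24.6 kcal/mol at B3LYP-D3(BJ)/def2-TZVP//B3LYP-D3(BJ)/def2-SVP in the gas phase, in electronic energy, above the separated molecules. For the whole step it has a reaction energy of -22.8 kcal/mol at B3LYP-D3(BJ)/def2-TZVP//B3LYP-D3(BJ)/def2-SVP in the gas phase, in electronic energy, between the separate, relaxed molecules of the two sides. With B3LYP-D3(BJ)/def2-SVP as the reference, B3LYP-D3(BJ)/def2-TZVP//B3LYP-D3(BJ)/def2-SVP gives a barrier, counted from the separated molecules, that is 2.5 kcal/mol higher, in electronic energy in the gas phase.

Two levels remain. One of them gives a barrier of 26.9 kcal/mol at ωB97M-V/def2-TZVP//B3LYP-D3(BJ)/def2-SVP in the gas phase, in electronic energy, above the separated molecules. Its figure for the whole step is a reaction energy of -29.9 kcal/mol at ωB97M-V/def2-TZVP//B3LYP-D3(BJ)/def2-SVP in the gas phase, in electronic energy, between the separate, relaxed molecules of the two sides. With B3LYP-D3(BJ)/def2-SVP as the reference, ωB97M-V/def2-TZVP//B3LYP-D3(BJ)/def2-SVP gives a barrier, counted from the separated molecules, that is 4.8 kcal/mol higher, in electronic energy in the gas phase.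

The other gives a barrier of 27.7 kcal/mol at ωB97X-D/def2-TZVP//B3LYP-D3(BJ)/def2-SVP in the gas phase, in electronic energy, above the separated molecules. Its figure for the whole step is a reaction energy of -29.0 kcal/mol at ωB97X-D/def2-TZVP//B3LYP-D3(BJ)/def2-SVP in the gas phase, in electronic energy, between the separate, relaxed molecules of the two sides. With B3LYP-D3(BJ)/def2-SVP as the reference, ωB97X-D/def2-TZVP//B3LYP-D3(BJ)/def2-SVP gives a barrier, counted from the separated molecules, that is 5.6 kcal/mol higher, in electronic energy in the gas phase.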